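We start at the alkyne, where one carbon carries a methyl group and the other a meta-methoxyphenyl ring, and we draw the whole step: `[CH2:3]=[N+:4]=[N-:7].COc1cccc([C:8]#[C:6]C)c1>>COc1cccc([C:8]2=[C:6](C)[CH2:3][N:4]=[N:7]2)c1`. In the labels, C6 carries the methyl group and C8 carries the ring. Across from them stands the diazo unit, with the methylene end C3 and the terminal nitrogen N7. The bonds C3-C6 and N7-C8 form, C6-C8 drops to a double bond, and C3-N4 drops to a single bond. The drawn product has a ring of five atoms.

As drawn, from left to right, this step is a 1,3-dipolar cycloaddition of a diazo compound to an alkyne.

The forecaster judged this alkyne a poor partner for the diazo compound. It reasoned that no withdrawing group would lower the empty orbital of the alkyne. The forecaster expected the methyl group to raise that orbital slightly. It thought the aryl ring on C8 would give only modest conjugative help. The forecaster expected the barrier to sit somewhat above those of activated alkynes. For the overall energy, the forecaster reasoned that two new sigma bonds would outweigh the pi bonds lost. It argued that the weak alkyne pi bond would make the step strongly exothermic.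

Now we fix our terms: unless something else is named, an energy here is an electronic energy at ωB97M-V/def2-TZVP on geometries from B3LYP-D3(BJ)/def2-SVP in the gas phase and a barrier is counted from the separated molecules. The saddle point carries a 19.4 kcal/mol barrier at ωB97M-V/def2-TZVP//B3LYP-D3(BJ)/def2-SVP in the gas phase, in electronic energy, above the separated molecules. On the height of that barrier, the blind forecast of 23.0 kcal/mol for the barrier in electronic energy above the separated molecules at ωB97M-V/def2-TZVP//B3LYP-D3(BJ)/def2-SVP in the gas phase lies 3.6 kcal/mol over the calculated value.

Next we walk through the kinds of energy. Zero-point energy is the vibrational energy that every molecule keeps even in its lowest state. With that term included, we write a 20.8 kcal/mol barrier at ωB97M-V/def2-TZVP//B3LYP-D3(BJ)/def2-SVP in the gas phase, in electronic energy with zero-point energy, above the separated molecules. The barrier, counted from the separated molecules, rises by 1.4 kcal/mol when electronic energy with zero-point energy takes the place of electronic energy at B3LYP-D3(BJ)/def2-SVP in the gas phase. Enthalpy brings us to a 20.0 kcal/mol barrier at ωB97M-V/def2-TZVP//B3LYP-D3(BJ)/def2-SVP in the gas phase, in enthalpy, above the separated molecules. The barrier, counted from the separated molecules, moves by 0.6 kcal/mol when enthalpy takes the place of electronic energy at B3LYP-D3(BJ)/def2-SVP in the gas phase: the two values count as about the same. Free energy is the next entry on the board, as a 32.1 kcal/mol barrier at ωB97M-V/def2-TZVP//B3LYP-D3(BJ)/def2-SVP in the gas phase, in free energy (harmonic, 1 atm), above the separated molecules. The barrier, counted from the separated molecules, rises by 12.7 kcal/mol when free energy (harmonic, 1 atm) takes the place of electronic energy at B3LYP-D3(BJ)/def2-SVP in the gas phase. Changing the treatment of the low modes, we reach a 32.6 kcal/mol barrier at ωB97M-V/def2-TZVP//B3LYP-D3(BJ)/def2-SVP in the gas phase, in free energy (low modes after Grimme, 1 atm), above the separated molecules. Moving the standard state instead, we write a 30.2 kcal/mol barrier at ωB97M-V/def2-TZVP//B3LYP-D3(BJ)/def2-SVP in the gas phase, in free energy (harmonic, 1 M), above the separated molecules. With both changes, we arrive at a 30.7 kcal/mol barrier at ωB97M-V/def2-TZVP//B3LYP-D3(BJ)/def2-SVP in the gas phase, in free energy (low modes after Grimme, 1 M), above the separated molecules.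

Now we keep the geometries and change the method. Side by side, the barrier in electronic energy above the separated molecules in the gas phase, always with the saddle point and the minima on both sides as optimised at B3LYP-D3(BJ)/def2-SVP, comes to 16.0 kcal/mol at B3LYP-D3(BJ)/def2-SVP, 20.3 kcal/mol at B3LYP/6-31G(d), 17.7 kcal/mol at B3LYP-D3(BJ)/def2-TZVP and 19.4 kcal/mol at ωB97M-V/def2-TZVP. Set against B3LYP-D3(BJ)/def2-SVP, B3LYP/6-31G(d)//B3LYP-D3(BJ)/def2-SVP raises the barrier, counted from the separated molecules, by 4.3 kcal/mol; both barriers are in electronic energy in the gas phase. Set against B3LYP-D3(BJ)/def2-SVP, B3LYP-D3(BJ)/def2-TZVP//B3LYP-D3(BJ)/def2-SVP raises the barrier, counted from the separated molecules, by 1.7 kcal/mol; both barriers are in electronic energy in the gas phase.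

Where does the step lead? The path ends with a -51.1 kcal/mol reaction energy at ωB97M-V/def2-TZVP//B3LYP-D3(BJ)/def2-SVP in the gas phase, in electronic energy, between the minima at the two ends of the path. The calculation gives a -47.5 kcal/mol reaction energy at B3LYP-D3(BJ)/def2-SVP in the gas phase, in electronic energy, between the minima at the two ends of the path. We also write a -55.6 kcal/mol reaction energy at ωB97M-V/def2-TZVP//B3LYP-D3(BJ)/def2-SVP in the gas phase, in electronic energy, between the separate, relaxed molecules of the two sides. The blind forecast of -45.0 kcal/mol for the reaction energy in electronic energy between the separate, relaxed molecules of the two sides at ωB97M-V/def2-TZVP//B3LYP-D3(BJ)/def2-SVP in the gas phase lies 10.6 kcal/mol over the calculated value.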